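Could you walk me along the path from these two molecules to the ring?

Gladly, and we will take it slowly. We begin at the reactant end of the path, with the two molecules as drawn: `CC(=O)c1ccc(C#[N+][S-])cc1` and `CC#CBr`. The whole step, with labels on the reacting atoms, is drawn as `CC(=O)c1ccc([C:4]#[N+:9][S-:3])cc1.C[C:7]#[C:5]Br>>CC(=O)c1ccc(-[c:4]2[n:9][s:3][c:5](Br)[c:7]2C)cc1`. As drawn, from left to right, this step is a 1,3-dipolar cycloaddition of a nitrile sulfide to an alkyne.

Read the left-hand molecule from its benzene ring outward. The ring carries an acetyl group at one carbon and, on the carbon opposite, C4. That atom is joined to N9 by a triple bond, and N9 is joined to S3; the formal charges are positive on N9 and negative on S3. So the three atoms C4, N9 and S3 form a chain that ends in sulfur. The other molecule is small. C7 carries a methyl group, C5 carries a bromine atom, and a triple bond joins C7 to C5.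

Now the right-hand side, `CC(=O)c1ccc(-[c:4]2[n:9][s:3][c:5](Br)[c:7]2C)cc1`. It holds a five-membered ring of three carbons, one nitrogen and one sulfur, with the acetyl-bearing benzene ring on one ring carbon, a methyl group on the next and a bromine atom on the one beside sulfur. Matching the labels, C4-C7 forms and S3-C5 forms: two new bonds, and they close the ring. C4-N9 and C7-C5, drawn triple on the left, stand as ring bonds on the right. The bromine stays on C5 and the methyl group stays on C7.

To follow these atoms along the path we need two conventions. What follows is electronic energy at B3LYP-D3(BJ)/def2-SVP in the gas phase wherever nothing else is named, with each barrier counted from the complex of the two partners. The bond orders are of Wiberg's kind, in the IAO basis.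

Look now at the atom pairs C4 and C7, S3 and C5. At 2% of the stretch of the path in which the bonds change the electronic energy at B3LYP-D3(BJ)/def2-SVP in the gas phase is 14.7 kcal/mol above the complex of the two partners, with C4-C7 at 2.71 Å (bond order 0.05), S3-C5 at 2.85 Å (0.08).

Where does the transition state lie? The transition state lies at 25% of the stretch of the path in which the bonds change. Judged by how far the bond changes have come, the transition state is early.

How high does it stand? The calculation finds a barrier in electronic energy above the complex of the two partners at B3LYP-D3(BJ)/def2-SVP in the gas phase that comes to 18.7 kcal/mol. Beside it stands a barrier in electronic energy above the complex of the two partners at ωB97M-V/def2-TZVP//B3LYP-D3(BJ)/def2-SVP in the gas phase that comes to 20.3 kcal/mol. The path has a single stage.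

Now return to C4-C7 and S3-C5. At 75% of the stretch of the path in which the bonds change the electronic energy at B3LYP-D3(BJ)/def2-SVP in the gas phase is 26.6 kcal/mol below the complex of the two partners, with C4-C7 at 1.69 Å (bond order 0.94), S3-C5 at 2.15 Å (0.87). At 75% of that stretch the path is not yet at its end: the energy there lies 46.0 kcal/mol above the minimum at the product end of the path. The step as a whole comes with a -72.6 kcal/mol reaction energy in electronic energy between the minima at the two ends of the path at B3LYP-D3(BJ)/def2-SVP in the gas phase. This step's reaction energy is better taken from ωB97M-V/def2-TZVP, which on the same geometries gives -82.3 kcal/mol.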